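On the left of `FC(F)(F)c1cccc(-[n:3]2[n:1][n:5][c:8](C(F)(F)F)[n:7]2)c1>>FC(F)(F)c1cccc([N-:3][N+:7]#[C:8]C(F)(F)F)c1.[N:1]#[N:5]`, a benzene ring sits on N3 and a trifluoromethyl group sits on C8, and the benzene ring carries a second trifluoromethyl group of its own, meta to N3. As drawn, from left to right, this step is a loss of dinitrogen from a 2,5-disubstituted tetrazole to a nitrile imine.

The reactant is a single neutral molecule built around a five-membered ring of four nitrogens and one carbon. Going round that ring, the atoms run N3, N1, N5, C8, N7 and back to N3. N3 and C8 are the two ring atoms that bear a group, and they are not bonded to each other: N7 stands between them on one side, N1 and N5 on the other. N1, N5 and N7 bear no substituent.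

The two atoms that leave are N1 and N5, neighbours in the ring. Two bonds break to release them: N3-N1 breaks on one side of that pair, and C8-N5 breaks on the other. The ring is opened in two places, and no bond forms between atoms that were apart in the reactant. N1-N5 is a ring bond on the left and the triple bond of dinitrogen on the right. The other product is an open chain of N3, N7 and C8, with the benzene ring on one end and the trifluoromethyl group on the other. C8-N7 is drawn there as a triple bond, N7 bears a formal positive charge and N3 a formal negative charge. As drawn, the benzene ring and both trifluoromethyl groups stay as they were.

The geometries come from B3LYP-D3(BJ)/def2-SVP; the barriers, electronic energies in the gas phase, count from the reactant at its lowest located minimum. This step's barrier is 39.0 kcal/mol at B3LYP/def2-SVP and 39.2 kcal/mol at B3LYP-D3(BJ)/def2-SVP: it moves by +0.2 kcal/mol. Eight of ten of the 171 steps of its class computed alike show a move between -0.6 kcal/mol and +0.2 kcal/mol, with a median of -0.1 kcal/mol: this step lies at the upper edge of that span. Between B3LYP/def2-SVP and B3LYP-D3(BJ)/def2-SVP the class's median move is small, -0.1 kcal/mol: on a next step of this class computed alike it is the allowance that counts: 0.5 kcal/mol around the barrier at B3LYP/def2-SVP with the median added, as in eight of ten or more of these steps. For this step the sum is 38.9 kcal/mol and the barrier at B3LYP-D3(BJ)/def2-SVP 39.2 kcal/mol: 0.3 kcal/mol apart, within the allowance; with nothing added the two barriers lie 0.2 kcal/mol apart; this step is itself among the 171 steps counted.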